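I read the drawn reaction: `Nc1ncc([S@+]([O-])c2c[n:6]c3ccccc3n2)s1.C(NC)([CH2:9][Cl:1])=O>>CNC(=O)[CH2:9][n+:6]1cc([S@@+]([O-])c2cnc(N)s2)nc2ccccc21.[Cl-:1]`. I take the nitrogen side. N6 is a ring nitrogen of the substrate, in a six-membered ring fused to a benzene ring. It carries no hydrogen and no substituent. One neighbour of N6 is a fusion carbon. The other is a ring carbon with one hydrogen, and that carbon is bonded to the ring carbon bearing the sulfoxide sulfur. The same sulfur joins a five-membered ring with an amino group. Now the other partner. C9 of the chloroacetamide carries two hydrogens and Cl1, and its remaining bond goes to the amide carbonyl carbon. In the drawn product N6 bears a formal positive charge and Cl1 is a chloride ion.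

Two bonds change. N6-C9 forms. C9-Cl1 breaks. The drawing shows a substitution of halide by a pyridine-type ring nitrogen.

I want the geometry next. How long is C9-Cl1 in the reactant picture? The chloroacetamide has C9-Cl1 of length 1.79 Å at the start of the path. What do the two bonds measure at the transition state? The computed structure shows N6-C9 measuring 1.93 Å and C9-Cl1 at 2.37 Å at the transition state. And in the product? There I find an N6-C9 length of 1.47 Å in the path's last minimum. Do the three reacting atoms stand in a line at the transition state? The computation yields N6-C9-Cl1 at 172° at the saddle.

Lengths alone are not enough for me. I turn to electrons, and Wiberg bond orders and charges come from GFN2-xTB. How much bonding do the two bonds have at the saddle point? I find a bond order of 0.41 for N6-C9 at the saddle point, beside a bond order of 0.46 for C9-Cl1. Which partner gives charge? The substrate has given up charge at the saddle point, and the chloroacetamide has taken up charge at the transition state.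

One question is left: how high is this step?

Behind energies and structures stands the neural network potential OrbMol v2. For the energy, gas-phase free energy (298 K and 1 atm, Grimme's treatment of low modes) is meant, counted from the partners' complex, unless said otherwise. I commit to the computed figure for this step, a barrier of 39.7 kcal/mol. The barrier belongs to one starting conformer. The potential aims to copy ωB97M-V with def2-TZVPD.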